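Question: for the step `[H]/N=[C:3](\[CH:8]=O)[C:7]1=[CH:6]C1>>N=[C:3]=[C:7]1C[CH:6]1[CH:8]=O`, what would a reader of the bare structures forecast for the barrier and the transition state, and what does the calculation give?

The forecaster thought at once of a shift of the formyl group from one end of a three-carbon chain to the other. The drawn structures show the frame. In `[H]/N=[C:3](\[CH:8]=O)[C:7]1=[CH:6]C1` the imine carbon C3 carries the formyl carbon C8 and is joined to C7. C7 shares the double bond of the three-membered ring with C6. In `N=[C:3]=[C:7]1C[CH:6]1[CH:8]=O` the formyl group stands on C6. The bond C3-C8 breaks and the bond C8-C6 forms. C3-C7 rises to a double bond, and C7-C6 drops to a single bond. The reacting atoms C3, C7, C6 and C8 form a ring of four atoms at the transition state.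

The forecaster reasoned that a thermal shift of a carbon group along such a chain would have no easy route with good orbital overlap. It pictured the formyl carbon bridging the chain of C3, C7 and C6 at the saddle point, and it expected both the breaking and the forming bond to be stretched there. The breaking bond was expected to be somewhat the shorter of the two. The forecaster thought that the carbonyl group could take up some electron density and so should ease the passage of the bridging carbon. In the forecaster's view the nitrogen on C3 would help as well, by stabilising the growing cumulene. Against this the forecaster argued that giving up a whole carbon-carbon single bond while the new one is only partly made should be costly. The barrier was therefore expected to lie above that of an ordinary pericyclic step. The forecaster judged that the bridged arrangement would keep the saddle point in the middle of the path.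

Now the geometry from the calculation. The bond that has to go starts as C3-C8 at 1.51 Å at the reactant end of the path. In the optimised saddle point it appears as C3-C8 at 1.84 Å at the transition state. On this length, the forecast of 2.05 Å for C3-C8 is 0.21 Å longer than the calculated value. The new bond is found as C8-C6 at 1.97 Å, and it ends as C8-C6 at 1.50 Å at the product end of the path. The blind forecast of 2.20 Å for C8-C6 at the transition state is 0.23 Å longer than the calculated value.

How far have the bonds come at that point? A note on terms: the bond orders are of Wiberg's kind, in the IAO basis and the charges are IAO charges, at B3LYP-D3(BJ)/def2-SVP. The saddle point has C3-C8 with a bond order of 0.49 at the transition state and C8-C6 with a bond order of 0.46. The two bonds of the frame stand as C3-C7 with a bond order of 1.25 and C7-C6 with a bond order of 1.18. In terms of progress, the two forming and breaking bonds have made 48% of their change in bond order on average. As to where the saddle point lies on the path, the blind forecast that the transition state would be central holds: the saddle point is central.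

What remains is the height of the climb. The convention for the energies: barriers are counted from the minimum at the reactant end of the path; unless something else is named they are given in electronic energy, in the gas phase, at ωB97M-V/def2-TZVP//B3LYP-D3(BJ)/def2-SVP. Between the two ends the calculation finds a reaction energy of -13.1 kcal/mol in electronic energy between the minima at the two ends of the path at ωB97M-V/def2-TZVP//B3LYP-D3(BJ)/def2-SVP in the gas phase. The formyl shift has to pass a barrier of 56.3 kcal/mol in electronic energy above the minimum at the reactant end of the path at ωB97M-V/def2-TZVP//B3LYP-D3(BJ)/def2-SVP in the gas phase. For this quantity, the blind forecast of 42.0 kcal/mol for the barrier in electronic energy above the minimum at the reactant end of the path at ωB97M-V/def2-TZVP//B3LYP-D3(BJ)/def2-SVP in the gas phase lies 14.3 kcal/mol under the calculated value.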